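Which bonds have to be made and broken in `c1coc([N+:5]([CH-:1][CH:8]=[CH2:2])=[CH2:7])c1>>c1coc([N:5]2[CH:1]=[CH:8][CH2:2][CH2:7]2)c1`?

As drawn, from left to right, this step is a 1,5-electrocyclisation of a C-vinyl azomethine ylide.

C7-C2 forms, and no bond breaks as drawn. C7 and C2 are the two ends of the open chain C7, N5, C1, C8, C2, and the new bond joins them into a five-membered ring.

What becomes of the bonds inside that chain? N5-C7 drops to a single bond. C1-C8 rises to a double bond. C8-C2 drops to a single bond.

Where do the formal charges stand? The reactant has plus on N5 and minus on its neighbour C1, while the product carries none. The product is a dihydropyrrole with its ring nitrogen N5 bonded to the furan ring.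

What sits at the reacting atoms? C7 and C2 are each a methylene end with two hydrogens, and C1 and C8 each bear one hydrogen. N5 has three carbon neighbours: C7, C1 and the furan carbon adjacent to the oxygen of that ring.

Every structure stays as optimised in the gas phase; a solvent model changes the energy alone; all barriers rest on electronic energies from B3LYP-D3(BJ)/def2-SVP; every barrier is taken from the reactant at its lowest located minimum.

This step's barrier stands at 7.3 kcal/mol in a conductor-like polarizable continuum model of acetonitrile and at 6.8 kcal/mol in the SMD (solvation model based on density) continuum model of acetonitrile, and the shift is -0.5 kcal/mol.

Among the steps counted for the class, 169 in all, the median of the shifts is -0.5 kcal/mol, and -0.6 kcal/mol to -0.3 kcal/mol is the span of eight in ten; this step is one of the counted; it lies within that span.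

Turning to a further step of this class, the estimate of the barrier in the SMD model of acetonitrile is the value in the conductor-like model of acetonitrile less 0.5 kcal/mol; that estimate has a margin of 0.2 kcal/mol (so far does the span reach from its median); such a margin leaves each model's own error aside.

For the step at hand, 7.3 kcal/mol less 0.5 kcal/mol gives 6.8 kcal/mol, the very value computed in the SMD model of acetonitrile, to the tenth; had nothing been taken off, 0.5 kcal/mol would lie between the two.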